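Which bonds have to be made and broken in this step, and what barrier does the calculation give for it?

Take the reaction as drawn: `C[O:7][CH2:2][C@@:8](C)(N)[CH2:5]N>>C[O:7][C@@:8](C)(N)[CH2:2][CH2:5]N`. This step is classed by the bonds that change in it: a carbon-carbon bond forms, a carbon-oxygen bond forms, a carbon-carbon bond breaks and a carbon-oxygen bond breaks; the other members are steps that start from one molecule, taken from two public data sets and computed anew, that share this pattern. The sorting looks at the changing bonds and at which of them share an atom, at nothing beyond in the molecule; the members hold up to 10 non-hydrogen atoms.

Four bonds change: C2-C5 forms and C8-O7 forms, while C8-C5 breaks and C2-O7 breaks. Now look at what each reacting atom bears in the reactant, an open-chain molecule with an ether oxygen and two primary amino groups. O7 is the ether oxygen: it carries a methyl group on one side and the methylene carbon C2 on the other. C2 has two hydrogens and is bonded to O7 and C8. C8 carries no hydrogen: it is a quaternary carbon with four different partners, namely a methyl group, an amino group, C2 and C5. C5 is a methylene carbon too, and it bears the other amino group. Every atom is drawn with no formal charge.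

In the product, also an open chain, the methoxy group stands on C8, in the place that C5 held, and C8 now bears oxygen and nitrogen on the one carbon. C2 and C5 form a new two-carbon link between C8 and the other amino group.

At the saddle point, C2, C5, C8 and O7 form a ring of four atoms.

In this class one molecule passes through the saddle point; its barriers here are measured from the minimum at the reactant end of the path, at B3LYP-D3(BJ)/def2-SVP, on that level's own geometries and harmonic frequencies, the gas ideal at 1 atm, 298.15 K. The Gibbs free energy of activation is the electronic barrier plus the changes in zero-point energy and thermal enthalpy, plus the entropy term, which is minus the temperature times the change in entropy. A correction of -6.5 kcal/mol leads from this step's barrier of 82.7 kcal/mol in electronic energy to 76.2 kcal/mol in free energy. Counted over 92 of the class's steps, the correction has a median of -4.9 kcal/mol; the middle four fifths reach from -6.5 kcal/mol to -2.4 kcal/mol; the step told here lies at the lower end of that range. An estimate for a further step of the class: its electronic barrier with 4.9 kcal/mol taken off, give or take 2.5 kcal/mol; at least four counted steps in five bear that out. 82.7 kcal/mol less 4.9 kcal/mol leaves 77.8 kcal/mol; computed: 76.2 kcal/mol; the gap, 1.6 kcal/mol, lies inside the margin.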